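Which groups sit on or next to the reacting atoms? The drawing answers that and asks for no trust in any calculation: `CC(C)C[C:9]1=[C:4](C)[CH2:3][N:5]=[N:7][CH2:1]1>>CC(C)C[C:9]([C:4](C)=[CH2:3])=[CH2:1].[N:7]#[N:5]`. The reactant `C[C:4]1=[C:9](CC(C)C)[CH2:1][N:7]=[N:5][CH2:3]1` holds one six-membered ring. An isobutyl group sits on C9 and a methyl group sits on C4, and the ring double bond joins these two carbons. C1 and C3 bear no substituent: each is a methylene carbon, C1 next to C9 and C3 next to C4. Each methylene carbon is bonded to one ring nitrogen, C1 to N7 and C3 to N5, and the two nitrogens are joined by a double bond. The two halves of the ring differ in the group on the carbon of the double bond: isobutyl on one side, methyl on the other.

As drawn, from left to right, this step is a retro-Diels-Alder loss of dinitrogen from a 3,6-dihydropyridazine to a diene.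

Setting the two sides of the drawing against each other gives the list of changes. C1-N7 breaks, and C3-N5 breaks. C1-C9 rises to a double bond, C4-C3 rises to a double bond, and C9-C4 drops to a single bond. N5-N7 rises to a triple bond in the nitrogen molecule that leaves. That list says which bonds differ between the two sides. It is silent on when each of them changes and on what the change costs.

What might one say from the structures alone? The forecaster reasoned that six electrons would shift around the ring in a single cyclic array. It concluded that the path would run in one stage, with one transition state and no intermediate. The forecaster reasoned that a very stable nitrogen molecule and a conjugated diene should make the step strongly exothermic, so the transition state should come early. The forecaster inferred its figure for the barrier from the readiness with which rings of this kind should lose nitrogen. The forecaster reasoned that the larger isobutyl group on C9 would favour the side of C1 a little. It expected C1-N7 to lengthen ahead of C3-N5.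

Each of these expectations needs a number behind it, and a number needs its terms defined. Energies are given in electronic energy at B3LYP-D3(BJ)/def2-SVP in the gas phase, unless something else is named, and a barrier is counted from the minimum at the reactant end of the path. By bond order is meant the Wiberg bond order in the IAO basis, by charge the IAO charge.

What has to be inspected on the path is the pair of carbon-nitrogen bonds in the ring. The place to begin is close to the start of the stretch where they change: at 4% of the stretch of the path in which the bonds change the electronic energy at B3LYP-D3(BJ)/def2-SVP in the gas phase is 4.4 kcal/mol above the minimum at the reactant end of the path, with C1-N7 at 1.59 Å (bond order 0.88), C3-N5 at 1.59 Å (0.88).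

The next thing to ask is how high the path goes. Its own barrier comes out as a barrier of 11.6 kcal/mol in electronic energy above the minimum at the reactant end of the path at B3LYP-D3(BJ)/def2-SVP in the gas phase. Beside it stands a barrier of 14.7 kcal/mol in electronic energy above the minimum at the reactant end of the path at ωB97M-V/def2-TZVP//B3LYP-D3(BJ)/def2-SVP in the gas phase. On the height, the blind forecast of 22.0 kcal/mol for the barrier in electronic energy above the minimum at the reactant end of the path at B3LYP-D3(BJ)/def2-SVP in the gas phase lies 10.4 kcal/mol over the calculated value.

A height alone leaves open where on the path the top sits. So where does the transition state lie? The transition state lies at 29% of the stretch of the path in which the bonds change. The blind forecast that the transition state would be early holds: judged by how far the bond changes have come, the transition state is early.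

Do the two carbon-nitrogen bonds move as a pair, or does one go ahead of the other? At the top of the path the comparison is direct: at the transition state, C1-N7 and C3-N5 are about equally far along. A single point could mislead, so the whole course of each bond deserves a look as well. C1-N7 reaches half of its change at 35% of the stretch of the path in which the bonds change, and C3-N5 reaches half of its change at 35% of that stretch. The sequence: the blind forecast that C1-N7 would change before C3-N5 along the path does not hold: along the path C1-N7 and C3-N5 change together.

And the shape of the whole path? The forecast that the path would run in one stage holds: along the path the bonds change in one stage.

What remains of the same two bonds once the top has been passed? At 48% of the stretch of the path in which the bonds change the electronic energy at B3LYP-D3(BJ)/def2-SVP in the gas phase is 4.9 kcal/mol above the minimum at the reactant end of the path, with C1-N7 at 2.04 Å (bond order 0.30), C3-N5 at 2.04 Å (0.30).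

And how much of them is left at the far side of the stretch? At 96% of that stretch the energy is -18.8 kcal/mol, with C1-N7 at 2.49 Å (bond order 0.06), C3-N5 at 2.52 Å (0.06). Even so, at 96% of that stretch the path is not yet at its end: the energy there lies 12.2 kcal/mol above the minimum at the product end of the path. The step has a reaction energy of -31.0 kcal/mol in electronic energy between the minima at the two ends of the path at B3LYP-D3(BJ)/def2-SVP in the gas phase. On the same geometries the more reliable ωB97M-V/def2-TZVP gives this step a reaction energy of -36.3 kcal/mol.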